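`CO[c:7]1[cH:2][cH:5]o[cH:8]1.C1CC1[CH:4]=[O:1]`

Two bonds have to be made here, C8-C4 and C5-O1, and no bond has to be broken outright. The double bonds give way instead: C4-O1 drops to a single bond, C8-C7 and C2-C5 each drop to a single bond, and C7-C2 rises to a double bond. The whole change, with the reacting atoms labelled, is `CO[c:7]1[cH:2][cH:5]o[cH:8]1.C1CC1[CH:4]=[O:1]>>CO[C:7]1=[CH:2][C@H:5]2O[C@@H:8]1[C@H:4](C1CC1)[O:1]2`.

One molecule is `COc1ccoc1`, a furan carrying a methoxy group; with its labels it is `CO[c:7]1[cH:2][cH:5]o[cH:8]1`. Its five-membered ring holds four carbons and one unlabelled oxygen. C8 and C5 are the two ring carbons bonded to that oxygen, and each carries one hydrogen. C7 carries the methoxy group and stands between C8 and C2, and C2 carries a hydrogen. The methoxy group is therefore on the carbon next to C8, and C2 is the carbon next to C5.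

The other molecule is `O=CC1CC1`, with labels `C1CC1[CH:4]=[O:1]`. It is an aldehyde: C4 carries one hydrogen and a cyclopropyl group, a three-membered ring of carbons, and O1 is the aldehyde oxygen. At the transition state, C8, C7, C2, C5, O1 and C4 make up a ring of six atoms.

The product is `COC1=C[C@H]2O[C@@H]1[C@H](C1CC1)O2`, with labels `CO[C:7]1=[CH:2][C@H:5]2O[C@@H:8]1[C@H:4](C1CC1)[O:1]2`. It is a bicyclic compound with seven ring atoms. C8 and C5 are the bridgeheads, and three bridges join them: the old furan oxygen, the pair C7 and C2, and the pair C4 and O1. C5 now carries two oxygens, the furan oxygen and O1. The methoxy group stays on C7, at one end of the remaining carbon-carbon double bond, right beside the bridgehead C8. The cyclopropyl group stays on C4, which stands between C8 and O1 in the new bridge.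

As drawn, this reaction is a hetero-Diels-Alder reaction of a diene with a heterodienophile; a card of that class is counted over 32 such reactions that we have computed ourselves, each with a path that joins its two ends; all of them are computed here along the path that takes the exo approach, and pair a furan with an aliphatic aldehyde. A barrier counts from the separated molecules; all energies are electronic, at ωB97M-V/def2-TZVP//B3LYP-D3(BJ)/def2-SVP in the gas phase. Eight of ten barriers of the card lie between 15.7 kcal/mol and 29.3 kcal/mol; the median is 26.4 kcal/mol. Tried on its own members, each left out in turn, the median of the others misses the calculated barrier by 4.7 kcal/mol on the mean; 38% of these estimates lie within two kcal/mol. Made without this reaction, the estimate is 26.5 kcal/mol. Its calculated barrier is 22.7 kcal/mol. That lies inside the span of the card's middle eight tenths. At 3.8 kcal/mol too high, the estimate's miss is smaller than the card's mean error of 4.7 kcal/mol. At the saddle point, for C8-C4 eight of ten of the card's reactions have 1.82 Å to 1.96 Å, the card estimates 1.87 Å, and the calculation gives 1.83 Å; for C5-O1 eight of ten of the card's reactions have 1.90 Å to 2.10 Å, the card estimates 2.01 Å, and the calculation gives 2.07 Å. Judged by how far the bond changes have come, the transition state is central.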